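`C[C:7](=O)[O:5]/[CH:9]=[CH:8]\[C:1](c1ccccn1)=[O:3]>>C[C:7](=O)[O:3]/[C:1](c1ccccn1)=[CH:8]\[CH:9]=[O:5]`

`COC(=O)c1ccc([C:1](=[O:3])/[CH:8]=[CH:9]\[O:5][C:7](C)=O)cc1>>COC(=O)c1ccc(/[C:1]([O:3][C:7](C)=O)=[CH:8]/[CH:9]=[O:5])cc1`

Taken from left to right as drawn, the one reaction is a 1,5-shift of an acyl group between the two oxygens of an enol ester of a 1,3-dicarbonyl compound and so is the other.

The 2-pyridyl member and the 4-(methoxycarbonyl)phenyl member share one five-atom chain, O3, C1, C8, C9 and O5, and one acetyl group, whose carbonyl carbon is C7. On the left-hand side of each reaction, C1 is a ketone carbon doubly bonded to O3, C8 and C9 are joined by the carbon-carbon double bond, and the acetyl group stands on O5, the oxygen on C9. On the right-hand side, the acetyl group stands on O3, C1 and C8 are joined by the carbon-carbon double bond, and C9 with O5 makes up an aldehyde group. The right-hand side has a new bond, O3-C7, and O5-C7 is lost. C1-C8 rises to a double bond, and C9-O5 rises to a double bond. O3-C1 drops to a single bond, and C8-C9 drops to a single bond. The one changed group is the substituent on C1. In the 2-pyridyl member it is a pyridine ring joined through the ring carbon next to its nitrogen; in the 4-(methoxycarbonyl)phenyl member it is a benzene ring with the methoxycarbonyl group on the ring carbon opposite the point of attachment. On both sides of both reactions this ring stands directly on C1, an atom whose bonds change; the ring nitrogen and the methoxycarbonyl group lie further off.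

Which member has the lower, that is the more negative, reaction energy is said only for differences above 1.0 kcal/mol; the same structures, those optimised at B3LYP-D3(BJ)/def2-SVP, are used at both levels; only the level changes; the reaction energies stay electronic and in the gas phase; one definition serves both members: right-hand side less left-hand side, taken between the reactant and the product, each at its lowest located minimum.

At B3LYP/def2-SVP, 4.2 kcal/mol is computed as the reaction energy of the 2-pyridyl member, 1.5 kcal/mol as that of the 4-(methoxycarbonyl)phenyl member: the 4-(methoxycarbonyl)phenyl member is lower in reaction energy by 2.7 kcal/mol.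

The reaction energies at B3LYP-D3(BJ)/def2-SVP are 2.0 kcal/mol (the 2-pyridyl member) and 1.1 kcal/mol (the 4-(methoxycarbonyl)phenyl member); the two differ by 0.9 kcal/mol: too close to call.

On paper, the 4-(methoxycarbonyl)phenyl member's reaction forwards and the 2-pyridyl member's backwards add up to an exchange, whose energy is the 4-(methoxycarbonyl)phenyl member's reaction energy less the 2-pyridyl member's.

Between B3LYP/def2-SVP and B3LYP-D3(BJ)/def2-SVP the shifts in reaction energy are -2.2 kcal/mol for the 2-pyridyl member, -0.4 kcal/mol for the 4-(methoxycarbonyl)phenyl member; that takes the difference from -2.7 kcal/mol to -0.9 kcal/mol: a change of 1.8 kcal/mol.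

Within the class (311 counted pairs from 235 reactions), a reaction energy shifts by 0.6 kcal/mol in the median, a difference by 0.3 kcal/mol (sizes only); eight in ten differences change by 1.0 kcal/mol at most; 104 pairs can be ranked at B3LYP/def2-SVP, and at B3LYP-D3(BJ)/def2-SVP the ranking is unchanged in 61, reversed in 2 and lost, as too close, in 41; this pair was itself counted.

For a pair of the class that was not counted, no correction is applied: the difference at B3LYP/def2-SVP is taken over at B3LYP-D3(BJ)/def2-SVP, and eight times out of ten that misses by 1.0 kcal/mol or less; the ranking is kept in 61 of 104 ranked pairs; single reaction energies are shifted at least twice as much, 0.6 kcal/mol against 0.3 kcal/mol in the median; agreement between the two settings is counted; the accuracy of either level is a separate matter.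

In this pair the difference changes by 1.8 kcal/mol, outside the rule's 1.0 kcal/mol; and a ranking is possible at B3LYP/def2-SVP (the 4-(methoxycarbonyl)phenyl member lower) but not at B3LYP-D3(BJ)/def2-SVP.

How often such an estimate holds was counted on some computed cases of the class; for further cases it may hold less often.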